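How high is "the barrier" for this ring losing dinitrogen, and which number should I quote?

Let us take that slowly and begin with the drawing, `C[Si](C)(C)[C:9]1=[CH:7][CH2:8][N:5]=[N:1][CH2:6]1`, a six-membered ring. The trimethylsilyl group sits on C9. That carbon is doubly bonded to C7 and singly bonded to C6. C6 is a methylene carbon attached to N1, so the silyl-bearing carbon stands right next to one of the two carbons that carry nitrogen. On the other side, C7 bears one hydrogen and links C9 to C8, a second methylene carbon attached to N5. N1 and N5 are joined by a double bond.

Now compare the two sides of the arrow. C8-N5 and C6-N1 break. C8-C7 rises to a double bond and C9-C6 rises to a double bond, while C7-C9 drops to a single bond. N1-N5 rises to a triple bond. What leaves is `N#N`, and what stays is `C=CC(=C)[Si](C)(C)C`.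

As drawn, from left to right, this step is a retro-Diels-Alder loss of dinitrogen from a 3,6-dihydropyridazine to a diene.

Here is what a forecaster made of these structures alone. The forecaster reasoned that the azo linkage would give way to the exceptionally strong triple bond of free dinitrogen. It reasoned that conjugation in the diene would add a little more. The forecaster expected a strongly negative reaction energy. For the barrier, it reasoned that so stable a departing fragment would make the loss easier than in an all-carbon ring. The forecaster judged that the silyl group would barely shift the barrier.

Now you need a convention: unless something else is named, an energy here is an electronic energy at ωB97M-V/def2-TZVP on geometries from B3LYP-D3(BJ)/def2-SVP in the gas phase, and a barrier is counted from the reactant at its lowest located minimum. On that footing, the calculation gives a 13.8 kcal/mol barrier in electronic energy above the reactant at its lowest located minimum at ωB97M-V/def2-TZVP//B3LYP-D3(BJ)/def2-SVP in the gas phase. The blind forecast of 27.0 kcal/mol for the barrier in electronic energy above the reactant at its lowest located minimum at ωB97M-V/def2-TZVP//B3LYP-D3(BJ)/def2-SVP in the gas phase was 13.2 kcal/mol too high.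

The step as a whole comes with a reaction energy of -33.8 kcal/mol in electronic energy between the separate, relaxed molecules of the two sides at ωB97M-V/def2-TZVP//B3LYP-D3(BJ)/def2-SVP in the gas phase. The blind forecast of -46.0 kcal/mol for the reaction energy in electronic energy between the separate, relaxed molecules of the two sides at ωB97M-V/def2-TZVP//B3LYP-D3(BJ)/def2-SVP in the gas phase was 12.2 kcal/mol too low.

So one number is in hand, and you may ask where the count starts. The same saddle point also has a 13.7 kcal/mol barrier in electronic energy above the minimum at the reactant end of the path at ωB97M-V/def2-TZVP//B3LYP-D3(BJ)/def2-SVP in the gas phase.

Next, keep the geometries and vary the method. The level that produced those geometries gives a 10.5 kcal/mol barrier in electronic energy above the reactant at its lowest located minimum at B3LYP-D3(BJ)/def2-SVP in the gas phase. Take that as the reference for three comparisons. First, going from B3LYP-D3(BJ)/def2-SVP to B3LYP-D3(BJ)/def2-TZVP//B3LYP-D3(BJ)/def2-SVP, in electronic energy in the gas phase, lowers the barrier, counted from the reactant at its lowest located minimum, by 1.5 kcal/mol. Second, going from B3LYP-D3(BJ)/def2-SVP to M06-2X/def2-TZVP//B3LYP-D3(BJ)/def2-SVP, in electronic energy in the gas phase, raises the barrier, counted from the reactant at its lowest located minimum, by 2.1 kcal/mol. Third, going from B3LYP-D3(BJ)/def2-SVP to ωB97X-D/def2-TZVP//B3LYP-D3(BJ)/def2-SVP, in electronic energy in the gas phase, raises the barrier, counted from the reactant at its lowest located minimum, by 4.1 kcal/mol.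

Last come the surroundings, with two continuum models for each of two solvents. Here, going from the gas phase to a conductor-like polarizable continuum model of toluene at B3LYP-D3(BJ)/def2-SVP, in electronic energy, raises the barrier, counted from the reactant at its lowest located minimum, by 1.2 kcal/mol, and going from the gas phase to the SMD (solvation model based on density) continuum model of toluene at B3LYP-D3(BJ)/def2-SVP, in electronic energy, raises the barrier, counted from the reactant at its lowest located minimum, by 1.7 kcal/mol. Likewise, going from the gas phase to a conductor-like polarizable continuum model of acetonitrile at B3LYP-D3(BJ)/def2-SVP, in electronic energy, raises the barrier, counted from the reactant at its lowest located minimum, by 2.2 kcal/mol, and going from the gas phase to the SMD (solvation model based on density) continuum model of acetonitrile at B3LYP-D3(BJ)/def2-SVP, in electronic energy, raises the barrier, counted from the reactant at its lowest located minimum, by 3.0 kcal/mol.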